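Student: What goes on in `O(c1c(/C=N/O[C@@H]2CC[N:5](C(C)C)C2)cccc1)C.[CH3:9][Cl:1]>>COc1ccccc1/C=N/O[C@@H]1CC[N@+:5](C(C)C)([CH3:9])C1.[Cl-:1]`, and how high is its barrier?

Tutor: The bond N5-C9 forms and the bond C9-Cl1 breaks. In kind, the step is a halide displacement at carbon by a tertiary amine. The substrate holds a five-membered ring with one nitrogen in it. That nitrogen is N5, and besides its two ring carbons it bears an isopropyl group, so it has three carbon neighbours as drawn and four in the product, where it carries a formal positive charge. C9 belongs to the chloromethane, with three hydrogens and Cl1 on it, and Cl1 appears in the products as chloride.

That leaves some open questions. Where does N5 stand relative to C9 and Cl1 at the transition state? What do the two changing bonds look like there? Which partner gives up charge?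

The chloromethane has C9-Cl1 of length 1.79 Å at the start of the path. The optimised saddle point has N5-C9 measuring 1.96 Å and C9-Cl1 at 2.35 Å in the transition state, with N5-C9-Cl1 at 178° at the transition state. For the next question, note that bond orders (Wiberg) and charges come from GFN2-xTB. The calculation gives an N5-C9 bond order of 0.42 at the saddle, beside a C9-Cl1 bond order of 0.48.

And the charge? The substrate has given up charge at the saddle point, and the chloromethane has taken up charge at the transition state.

Now your second question: how high is the climb? For the energies, barriers start from the partners' complex, as gas-phase electronic energy, unless said otherwise. The neural network potential OrbMol v2 gave both geometries and energies. For this step the calculation comes to a barrier of 29.0 kcal/mol. One starting conformer stands behind the barrier. The potential was trained to match ωB97M-V in def2-TZVPD.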